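`C[C:1]#[N+:7][CH2-:6].COC(=O)O[CH:5]=[C:4](C)C`

C1 carries a methyl group and is triply bonded to N7, which holds the terminal methylene C6 with its formal negative charge. On the alkene, C5 carries the carbonate oxygen and one hydrogen, while C4 carries two methyl groups. The step as drawn is `C[C:1]#[N+:7][CH2-:6].COC(=O)O[CH:5]=[C:4](C)C>>COC(=O)O[C@@H:5]1[C:1](C)=[N:7][CH2:6][C:4]1(C)C`. C1-C5 and C6-C4 are the new bonds, and the drawn product holds a five-membered ring.

The step drawn here, read from left to right, is a 1,3-dipolar cycloaddition of a nitrile ylide to an alkene.

What should the structures lead one to expect? The forecaster reasoned that a nitrile ylide would add readily to almost any alkene. The forecaster judged that the carbonate oxygen would make this alkene a poor match for the nucleophilic dipole. The two methyl groups on C4 should add a further obstacle for C6. The forecaster reasoned that the step would release energy because two sigma bonds would replace two pi bonds and the ylide would lose its charge separation.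

How high is the climb? The setting, unless another is named: electronic energy, ωB97M-V/def2-TZVP//B3LYP-D3(BJ)/def2-SVP, the gas phase, with a barrier measured from the separated molecules. The calculation gives a 9.1 kcal/mol barrier at ωB97M-V/def2-TZVP//B3LYP-D3(BJ)/def2-SVP in the gas phase, in electronic energy, above the separated molecules. The blind forecast of 14.0 kcal/mol for the barrier in electronic energy above the separated molecules at ωB97M-V/def2-TZVP//B3LYP-D3(BJ)/def2-SVP in the gas phase proved 4.9 kcal/mol too high.

What becomes of that climb in other kinds of energy? Zero-point energy comes in next, with a 10.2 kcal/mol barrier at ωB97M-V/def2-TZVP//B3LYP-D3(BJ)/def2-SVP in the gas phase, in electronic energy with zero-point energy, above the separated molecules. The enthalpy of activation is the heat content of the saddle point minus that of the separated reactants, with zero-point and thermal terms included. Its value here is a 9.7 kcal/mol barrier at ωB97M-V/def2-TZVP//B3LYP-D3(BJ)/def2-SVP in the gas phase, in enthalpy, above the separated molecules.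

Free energy comes next, and the saddle point stands at a 23.0 kcal/mol barrier at ωB97M-V/def2-TZVP//B3LYP-D3(BJ)/def2-SVP in the gas phase, in free energy (harmonic, 1 atm), above the separated molecules. The treatment of low modes and the standard state lead on to a 21.6 kcal/mol barrier at ωB97M-V/def2-TZVP//B3LYP-D3(BJ)/def2-SVP in the gas phase, in free energy (low modes after Grimme, 1 M), above the separated molecules.

What do other levels say on the same geometries? One set of structures, the saddle point and the minima on both sides as optimised at B3LYP-D3(BJ)/def2-SVP, gives a barrier in electronic energy above the separated molecules in the gas phase of 5.8 kcal/mol at B3LYP-D3(BJ)/def2-SVP, 4.6 kcal/mol at B3LYP-D3(BJ)/6-31G(d), 7.5 kcal/mol at M06-2X/6-311+G(d,p), 10.9 kcal/mol at ωB97X-D/def2-TZVP and 9.1 kcal/mol at ωB97M-V/def2-TZVP.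

What does a continuum around the molecules do? Going from the gas phase to the SMD (solvation model based on density) continuum model of toluene at B3LYP-D3(BJ)/def2-SVP, in electronic energy, raises the barrier, counted from the separated molecules, by 1.7 kcal/mol. The other solvent supplies the next case: going from the gas phase to the SMD (solvation model based on density) continuum model of acetonitrile at B3LYP-D3(BJ)/def2-SVP, in electronic energy, raises the barrier, counted from the separated molecules, by 2.4 kcal/mol.

Where does the step lead? The path ends with a -69.7 kcal/mol reaction energy at ωB97M-V/def2-TZVP//B3LYP-D3(BJ)/def2-SVP in the gas phase, in electronic energy, between the minima at the two ends of the path. The full reaction comes to a -76.8 kcal/mol reaction energy at ωB97M-V/def2-TZVP//B3LYP-D3(BJ)/def2-SVP in the gas phase, in electronic energy, between the separate, relaxed molecules of the two sides. The blind forecast of -55.0 kcal/mol for the reaction energy in electronic energy between the separate, relaxed molecules of the two sides at ωB97M-V/def2-TZVP//B3LYP-D3(BJ)/def2-SVP in the gas phase proved 21.8 kcal/mol too high.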